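`C[C:8](=[CH2:9])[CH2:5][S@@:4](C)=[N:2]S(=O)(=O)c1cccnc1`

A: S4 carries a methyl group, the nitrogen N2 through a double bond, and the methylene C5. C5 is joined to C8, which holds a methyl group and, through a double bond, the terminal methylene C9. N2 bears a sulfonyl group on a pyridine ring.

B: Set the step down.

A: The reaction as drawn is `C[C:8](=[CH2:9])[CH2:5][S@@:4](C)=[N:2]S(=O)(=O)c1cccnc1>>C[C:8]([CH2:9][N:2](S(=O)(=O)c1cccnc1)[S:4]C)=[CH2:5]`.

B: What class?

A: The step drawn here, read from left to right, is a [2,3] rearrangement of an allyl sulfilimine to an N-allyl sulfenamide.

B: Which bonds change?

A: C9-N2 forms and C5-S4 breaks. C9-C8 and S4-N2 each drop to a single bond and C8-C5 rises to a double bond. The sulfonyl group stays on N2 and the methyl group stays on S4.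

B: Before any numbers, what would one expect from the structures alone?

A: The forecaster mistakenly reasoned that the sulfonyl group would pull electron density onto N2 and make it a good nucleophilic end for attack on C9, though that group in fact withdraws density from N2 and makes it less nucleophilic. It expected C5-S4 to break easily at a positively polarized sulfur. The forecaster pictured both bond changes in one cyclic transition state. The methyl group on C8 should not hinder closure at C9.

B: And the energy of the whole step?

A: The forecaster reasoned that losing the charge-separated ylide character and gaining the stronger carbon-nitrogen bond would make the step clearly downhill.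

B: How high is the barrier in the calculation?

A: What follows is electronic energy at ωB97M-V/def2-TZVP on geometries from B3LYP-D3(BJ)/def2-SVP in the gas phase, with each barrier counted from the reactant at its lowest located minimum, wherever nothing else is named. The step faces a barrier that comes to 20.1 kcal/mol above the reactant at its lowest located minimum, in electronic energy at ωB97M-V/def2-TZVP//B3LYP-D3(BJ)/def2-SVP in the gas phase.

B: And the blind forecast?

A: The blind forecast of 19.0 kcal/mol for the barrier in electronic energy above the reactant at its lowest located minimum at ωB97M-V/def2-TZVP//B3LYP-D3(BJ)/def2-SVP in the gas phase turned out 1.1 kcal/mol too low, which counts as a hit.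

B: Do other levels on the same structures move it?

A: Level after level on the same structures (the saddle point and the minima on both sides, from B3LYP-D3(BJ)/def2-SVP), the barrier in electronic energy above the reactant at its lowest located minimum in the gas phase reads 8.6 kcal/mol at B3LYP-D3(BJ)/def2-SVP, 15.2 kcal/mol at M06-2X/6-311+G(d,p), 15.0 kcal/mol at M06-2X/6-31G(d), 19.4 kcal/mol at M06-2X/def2-TZVP and 20.1 kcal/mol at ωB97M-V/def2-TZVP.

B: Counted from the geometry's own level, how large is each shift?

A: Going from B3LYP-D3(BJ)/def2-SVP to M06-2X/6-31G(d)//B3LYP-D3(BJ)/def2-SVP, in electronic energy in the gas phase, raises the barrier, counted from the reactant at its lowest located minimum, by 6.4 kcal/mol. Next, going from B3LYP-D3(BJ)/def2-SVP to M06-2X/6-311+G(d,p)//B3LYP-D3(BJ)/def2-SVP, in electronic energy in the gas phase, raises the barrier, counted from the reactant at its lowest located minimum, by 6.6 kcal/mol. Then, going from B3LYP-D3(BJ)/def2-SVP to M06-2X/def2-TZVP//B3LYP-D3(BJ)/def2-SVP, in electronic energy in the gas phase, raises the barrier, counted from the reactant at its lowest located minimum, by 10.8 kcal/mol.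

B: Solvent comes last. What do the continuum models do to the barrier?

A: The barrier, counted from the reactant at its lowest located minimum, rises by 4.0 kcal/mol on the way from the gas phase into a conductor-like polarizable continuum model of acetonitrile, at B3LYP-D3(BJ)/def2-SVP, in electronic energy. Beside it, the barrier, counted from the reactant at its lowest located minimum, rises by 3.4 kcal/mol on the way from the gas phase into the SMD (solvation model based on density) continuum model of acetonitrile, at B3LYP-D3(BJ)/def2-SVP, in electronic energy.

B: And the other solvent?

A: The barrier, counted from the reactant at its lowest located minimum, rises by 2.1 kcal/mol on the way from the gas phase into a conductor-like polarizable continuum model of toluene, at B3LYP-D3(BJ)/def2-SVP, in electronic energy. Then, the barrier, counted from the reactant at its lowest located minimum, rises by 1.4 kcal/mol on the way from the gas phase into the SMD (solvation model based on density) continuum model of toluene, at B3LYP-D3(BJ)/def2-SVP, in electronic energy.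

B: Where does the step lead?

A: The path ends with a reaction energy that comes to -16.3 kcal/mol between the minima at the two ends of the path, in electronic energy at ωB97M-V/def2-TZVP//B3LYP-D3(BJ)/def2-SVP in the gas phase. The calculation finds a reaction energy that comes to -18.7 kcal/mol between the reactant and the product, each at its lowest located minimum, in electronic energy at ωB97M-V/def2-TZVP//B3LYP-D3(BJ)/def2-SVP in the gas phase. The starting level gives a reaction energy that comes to -26.4 kcal/mol between the minima at the two ends of the path, in electronic energy at B3LYP-D3(BJ)/def2-SVP in the gas phase.

B: And the forecast on that?

A: The blind forecast of -22.0 kcal/mol for the reaction energy in electronic energy between the reactant and the product, each at its lowest located minimum at ωB97M-V/def2-TZVP//B3LYP-D3(BJ)/def2-SVP in the gas phase turned out 3.3 kcal/mol too low.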